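Which bonds change when these two molecules combine, and what sits at the atoms that react?

Read the groups off the reaction as drawn, `COC(=O)[C:9]#[N+:7][O-:1].O=S(=O)(c1ccc(Cl)cc1)[C:8]#[N:4]>>COC(=O)[c:9]1[n:7][o:1][c:8](S(=O)(=O)c2ccc(Cl)cc2)[n:4]1`: an ester group sits on C9 and a sulfonyl group sits on C8. As drawn, from left to right, this step is a 1,3-dipolar cycloaddition of a nitrile oxide to a cyano group.

The left-hand molecule is a methyl ester whose carbonyl carbon is bonded to C9, and C9 is joined by a triple bond to N7. N7 is bonded to O1, with a positive formal charge on N7 and a negative one on O1. The second molecule has a triple bond between C8 and N4, and its sulfur carries two oxygens and a para-chlorophenyl ring. Neither C9 nor C8 bears a hydrogen.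

The right-hand side is one neutral molecule, an oxadiazole. Its five-membered ring runs C9, N7, O1, C8, N4 and back to C9. Two bonds are new on this side: C9-N4 forms between the carbon end of the nitrile oxide and the nitrogen of the cyano group, and O1-C8 forms between the oxygen end and the cyano carbon. No bond of the drawing breaks. C9-N7 and N4-C8, triple on the left, are ring bonds on the right. The formal charges on N7 and O1 are gone. The carbonyl carbon of the ester is attached to a ring carbon bonded to two nitrogens, and the sulfur to a ring carbon bonded to oxygen and nitrogen.

The two levels differ in how the energy is computed, not in the structures: the geometries are those of B3LYP-D3(BJ)/def2-SVP; the energies are electronic, in the gas phase; each reaction energy is taken between the separate, relaxed molecules of the two sides. From M06-2X/def2-TZVP to ωB97M-V/def2-TZVP this step's reaction energy goes from -57.9 kcal/mol to -61.1 kcal/mol, a shift of -3.2 kcal/mol. For this class (67 counted steps), the same change of level shifts the reaction energy by -3.9 kcal/mol in the median, by -4.5 kcal/mol to -2.7 kcal/mol in eight of ten; this step is not among those counted; it lies inside that span. On a further step of the class, take 3.9 kcal/mol off its reaction energy at M06-2X/def2-TZVP to estimate the one at ωB97M-V/def2-TZVP; 1.2 kcal/mol is the margin, that span's farthest reach from its median; the margin tells how well the one level can stand in for the other in this class, not how accurate either is. Worked on this step, -57.9 kcal/mol less 3.9 kcal/mol makes -61.8 kcal/mol; the value computed at ωB97M-V/def2-TZVP is -61.1 kcal/mol, a gap of 0.7 kcal/mol, inside the margin; the rule aside, 3.2 kcal/mol separates the value at M06-2X/def2-TZVP from the value at ωB97M-V/def2-TZVP.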